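Shown `O=C1CCC[C:2](Cl)=[CH:10]1.FC(F)(F)[C:3](=[O:1])[O:5][OH:8]>>O=C1CCC[C@@:2]2(Cl)[C@@H:10]1[O:8]2.FC(F)(F)[C:3]([OH:1])=[O:5]`, the forecaster thought at once of the double bond between C2 and C10 and of how sluggish it would be. As drawn, from left to right, this step is an epoxidation of an alkene by a peracid (the Prilezhaev reaction). Partner A is `O=C1[CH:10]=[C:2](Cl)CCC1`, which bears C2 and C10, and partner B is `[O:1]=[C:3]([O:5][OH:8])C(F)(F)F`, which bears O1, C3, O5, H8 and O8. The drawing settles some things. The ring of partner A has six members, C2 carries the chlorine, and C10 stands next to the ketone carbon. O8 forms new bonds to C10 and C2, its bonds to O5 and H8 break, and H8 forms a new bond to O1. The drawing leaves three things open: how hard this is, where H8 stands at the saddle point, and how far the change has gone there.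

The forecaster reasoned that the ketone would draw density out of the double bond. It reasoned that the chlorine on C2 would withdraw density as well. The forecaster argued that the trifluoromethyl group of partner B should make up for part of this. It assumed a further cost from two separate molecules assembling into one tight transition state. The forecaster concluded with a single figure for the barrier.

The forecaster pictured the hydrogen transfer trailing the oxygen transfer. It expected H8 to stay attached to O8 and to reach toward O1 across a gap. The forecaster thought that an electron-poor alkene should shift the transition state somewhat later. It reasoned that the lagging hydrogen and the partly formed carbon-oxygen bonds would keep things balanced. The forecaster concluded that the transition state would be central.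

What, then, does the climb cost? Here the level is ωB97M-V/def2-TZVP//B3LYP-D3(BJ)/def2-SVP in the gas phase, energies are told in free energy (low modes after Grimme, 1 atm) and a barrier is measured from the separated molecules, save where something else is named. The cost can be split between the two molecules: the 1.8 kcal/mol of electronic energy to distort partner A, the 29.1 kcal/mol of electronic energy to distort partner B and the electronic interaction energy of -21.0 kcal/mol between them add up to the barrier of 9.9 kcal/mol in electronic energy above the separated molecules at B3LYP-D3(BJ)/def2-SVP in the gas phase. Which partner pays? The electronic distortion energy of partner B at B3LYP-D3(BJ)/def2-SVP in the gas phase, 29.1 kcal/mol, is larger than that of partner A, 1.8 kcal/mol. The free-energy question comes next, and for this step the calculation has a barrier of 34.6 kcal/mol in free energy (low modes after Grimme, 1 atm) above the separated molecules at ωB97M-V/def2-TZVP//B3LYP-D3(BJ)/def2-SVP in the gas phase. The blind forecast of 27.0 kcal/mol for the barrier in free energy (low modes after Grimme, 1 atm) above the separated molecules at ωB97M-V/def2-TZVP//B3LYP-D3(BJ)/def2-SVP in the gas phase turned out 7.6 kcal/mol too low. And the other end of the step? The two products stand at a -48.0 kcal/mol reaction energy in free energy (low modes after Grimme, 1 atm) between the separate, relaxed molecules of the two sides at ωB97M-V/def2-TZVP//B3LYP-D3(BJ)/def2-SVP in the gas phase.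

Now to H8 and its present owner. The path opens with an O8-H8 distance of 0.99 Å at the reactant end of the path, and the saddle point has an O8-H8 distance of 1.01 Å at the transition state. The forecast of 1.03 Å for O8-H8 turned out 0.02 Å too long, which counts as a hit. What about the atom waiting for it? The optimised structure has an H8-O1 distance of 1.66 Å, and the path closes with an H8-O1 distance of 0.99 Å at the product end of the path. The blind forecast of 1.60 Å for H8-O1 at the transition state turned out 0.06 Å too short, which counts as a hit.

The heavy atoms still have to be examined. The path opens with an O8-O5 distance of 1.43 Å at the reactant end of the path, and the saddle point has an O8-O5 distance of 1.87 Å at the transition state. The two contacts to O8 differ: C2-O8 at the transition state, 2.16 Å, is longer than C10-O8, 2.00 Å.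

How far has each bond come? For that question, charges are IAO charges and bond orders are Wiberg bond orders in the IAO basis, at B3LYP-D3(BJ)/def2-SVP. O8-O5 has made 51% of its change in bond order at the transition state, and C10-O8 has made 40% of its change in bond order. C2-O8 has made 25% of its change in bond order, H8-O1 has made 18% of its change in bond order, and O8-H8 has made 6% of its change in bond order. On average the several forming and breaking bonds stand at 28% of their change in bond order. What of the sequence? Along the path H8-O1 lags behind O8-O5. How many stages are there? The path runs in one stage. One measure remains to be read, and the calculation has a synchronicity of 0.69 at the transition state. And the position of the saddle point as a whole? The blind forecast that the transition state would be central does not hold: the transition state is early.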